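`COC(=O)C[c:5]1[n:6][n:7](C)[c:3](=O)[o:9]1`

C5-O9 and N7-C3 are the two bonds that have to break in `COC(=O)C[c:5]1[n:6][n:7](C)[c:3](=O)[o:9]1>>COC(=O)C[C:5]#[N+:6][N-:7]C.O=[C:3]=[O:9]`. As drawn, from left to right, this step is a loss of carbon dioxide from a 1,3,4-oxadiazol-2(3H)-one to a nitrile imine.

Does any bond have to be made between atoms that start apart? None does. Each bond that is made here is made on atoms already joined to one another, as a change of drawn bond type.

What does the reactant hold at these atoms? It has a ring of five atoms, running C5, N6, N7, C3, O9, and closed by the bond from O9 back to C5. C3 is bonded to N7 and O9 and also carries the carbonyl oxygen outside the ring. N7 carries a methyl group. C5 carries a methylene group, and that methylene group leads on to a methyl ester.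

Where do the two breaking bonds lie? Both lie in the ring, on either side of the pair C3 and O9. C5-O9 ties O9 to the ring carbon C5, and N7-C3 ties C3 to the ring nitrogen N7. Once both are broken the ring is open, and C3 leaves with O9 and the carbonyl oxygen as one molecule.

What is new in the products? In the carbon dioxide, `O=[C:3]=[O:9]`, C3-O9 rises to a double bond, so that C3 bears two double bonds to oxygen. In the other product, `C[N-:7][N+:6]#[C:5]CC(=O)OC`, C5-N6 is drawn as a triple bond, N6 bears a formal positive charge, and N7, still with its methyl group, bears a formal negative charge.

Both barriers are electronic energies in the gas phase, counted from the reactant at its lowest located minimum, on geometries from B3LYP-D3(BJ)/def2-SVP. This step's barrier reads 56.3 kcal/mol at B3LYP-D3(BJ)/def2-SVP and 62.1 kcal/mol at ωB97M-V/def2-TZVP, a move by +5.8 kcal/mol. In its class, 83 steps computed alike, the same change comes to +5.6 kcal/mol in the median and to between +5.0 kcal/mol and +6.7 kcal/mol in eight of ten: this step lies inside that span. Add the class's median to a barrier at B3LYP-D3(BJ)/def2-SVP: in eight of ten or more of these steps the sum lay within 1.1 kcal/mol of the barrier at ωB97M-V/def2-TZVP; on a next step of the class allow for as much. On this step itself 56.3 kcal/mol with the median added gives 61.9 kcal/mol, 0.2 kcal/mol from the 62.1 kcal/mol at ωB97M-V/def2-TZVP: within that allowance; taken as it is, the barrier at B3LYP-D3(BJ)/def2-SVP misses that at ωB97M-V/def2-TZVP by 5.8 kcal/mol; this step is itself among the 83 steps counted.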